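Student: If I quote a barrier for the shift of the formyl group in `CCC(=O)C=O`, how much does the number depend on the level I name with it?

Tutor: Let us begin with the structures as drawn. In `CC[C:3](=[O:6])[CH:1]=O` the ketone carbon C3 carries an ethyl group, its own oxygen O6, and the aldehyde carbon C1, so two carbonyl groups stand side by side. C1 bears a hydrogen and an oxygen of its own. In the product `CC[C-:3]=[O+:6][CH:1]=O` the formyl group has left C3 and sits on O6, which is drawn with a positive formal charge, while C3 is drawn with a negative one and keeps only the ethyl group and O6 as neighbours.

Which bonds have to change for that? O6-C1 forms and C3-C1 breaks. C1 passes from one end of the ketone group to the other, and at the saddle point the reacting atoms C1, C3 and O6 form a ring of three atoms.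

Now to your question. The saddle point and the minima on both sides of it were optimised at B3LYP-D3(BJ)/def2-SVP; each other level is a single point on those structures. What is open, then, is this: what does a change of level do to the height of the barrier, and which way does it go? How high is the barrier at each level? Before any energy, the convention: barriers are counted from the minimum at the reactant end of the path; unless something else is named they are given in electronic energy, in the gas phase, at B3LYP-D3(BJ)/def2-SVP.

The shift comes ahead of the heights. For the formyl shift the calculation finds that going from B3LYP-D3(BJ)/def2-SVP to M06-2X/def2-TZVP//B3LYP-D3(BJ)/def2-SVP, in electronic energy in the gas phase, lowers the barrier, counted from the minimum at the reactant end of the path, by 2.0 kcal/mol.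

Next the barriers themselves, taken with the geometry's own level at the head of the list and each of the other levels behind it. For the passage of C1 from C3 to O6, the barrier in electronic energy above the minimum at the reactant end of the path in the gas phase, always with the saddle point and the minima on both sides as optimised at B3LYP-D3(BJ)/def2-SVP, comes to 62.9 kcal/mol at B3LYP-D3(BJ)/def2-SVP, 61.8 kcal/mol at B3LYP/def2-SVP and 60.8 kcal/mol at M06-2X/def2-TZVP.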